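On the nitrone `COC(=O)C[N+:6](=[CH2:9])[O-:7]`, N6 carries a formal positive charge and has three neighbours. C9 is a bare methylene end, joined to N6 by a double bond and bearing two hydrogens. O7 bears the formal negative charge and nothing else. The third neighbour is a methylene group that links N6 to the methyl ester, so the ester group stands one carbon away from N6.

The second reactant, `CO[C:8]#[CH:4]`, has a carbon-carbon triple bond at the end of its chain. C8 bears the methoxy group through its oxygen, and C4 bears a single hydrogen.

Which alkyne carbon meets which end of the nitrone? The reaction as drawn is `COC(=O)C[N+:6](=[CH2:9])[O-:7].CO[C:8]#[CH:4]>>COC(=O)C[N:6]1[CH2:9][C:8](OC)=[CH:4][O:7]1`. C9 is bonded to C8 in the product and O7 to C4, so the methoxy-bearing carbon ends up next to the former methylene end and the hydrogen-bearing carbon ends up on oxygen.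

What happens to the bonds? Two bonds form, C9-C8 and O7-C4. C9-N6 drops to a single bond, and C8-C4 drops to a double bond. Both formal charges are gone from the drawing.

What does the product look like? In `COC(=O)C[N:6]1[CH2:9][C:8](OC)=[CH:4][O:7]1` five atoms make up a ring: N6, C9, C8, C4 and O7. N6 and O7 remain neighbours in it. The ring's one double bond lies between C8 and C4, the methoxy group stays on C8, and the side chain with the ester stays on N6, which now has three single bonds.

What stands between the two ends of the path? A saddle point, at which the reacting atoms form a ring of five atoms.

Energies are electronic, at B3LYP-D3(BJ)/def2-SVP; the barrier is counted from the complex of the two partners; each number in a solvent rests on single points at the gas-phase geometries and is set against the gas phase; 0.5 kcal/mol or less counts as about the same. The calculation gives this step a barrier of 15.3 kcal/mol in the gas phase.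

The conductor-like model raises the barrier by 0.8 kcal/mol in acetonitrile and raises it by 0.4 kcal/mol in toluene: the second counts as about the same as in the gas phase. SMD raises the barrier by 0.4 kcal/mol in acetonitrile and lowers it by 0.2 kcal/mol in toluene: both count as about the same as in the gas phase. The two continuum models part most for toluene: SMD gives a barrier 0.6 kcal/mol lower than the conductor-like model.

By charge is meant the IAO charge. The labelled atoms are N6, O7 and C9 of the nitrone and C8 and C4 of the alkyne, and at them C9-C8 and O7-C4 form, C9-N6 drops to a single bond and C8-C4 drops to a double bond. The labelled atoms bear 0.29 e less charge, whatever its sign, at the transition state than at the reactant end of the path. Of every 100 steps computed alike whose labelled atoms bear over 0.10 e less charge, signs aside, at the transition state, acetonitrile in the conductor-like model lowers the barrier in 31, leaves it about the same in 37 and raises it in 32: this step is one of the 32 with the higher barrier; in SMD acetonitrile leaves this step's barrier about the same.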